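How much does the barrier of this step depend on the kind of calculation, and what allowance does a next step of the same kind need: `C=[C:7](C)[CH:2](C)[C:4](N)=[O:8]>>C=[C:7](C)[O:8]/[C:4](N)=[CH:2]\C`?

The bond to be made in this step is C7-O8, and the bond to be broken is C2-C7. What is called its class here: steps of two public data sets, computed anew, whose bonds form, break and change in order between the same elements and in the same pattern as this one's.

Start with the reactant, a primary amide with a branched carbon chain. A terminal methylene group is double-bonded to C7, and C7 also bears a methyl group and is joined by a single bond to C2. C2 carries one hydrogen and a methyl group, and it links C7 to C4. C4 is the carbonyl carbon of the amide: it holds an amino group and a double bond to O8. So C7 and O8 stand apart in the reactant, with C2 and C4 between them. The unit that has to travel is C7 with its methylene and methyl groups: it leaves C2 and arrives at O8.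

The two bonds between those end points change as well. C2-C4 rises to a double bond, and C4-O8 drops to a single bond. Neither molecule as drawn holds a ring, and both sides hold the same atoms: nothing enters and nothing leaves.

New in the product are the C7-O8 bond and the C2-C4 double bond. O8 is now an ether oxygen between C7 and C4, and C7 bears O8 in place of C2. C4 bears the amino group and O8, on a carbon doubly bonded to C2.

At the saddle point the reacting atoms C2, C4, O8 and C7 form a ring of four atoms.

Barriers from the minimum at the reactant end of the path, in electronic energy, in the gas phase, on geometries optimised at B3LYP-D3(BJ)/def2-SVP. At M06-2X/def2-TZVP this step's barrier is 85.3 kcal/mol, at ωB97M-V/def2-TZVP 84.1 kcal/mol: a move by -1.2 kcal/mol. Among the 241 steps of its class computed alike the median move is -0.4 kcal/mol; between -1.3 kcal/mol and +0.7 kcal/mol lie eight of ten: this step lies inside that span. Between M06-2X/def2-TZVP and ωB97M-V/def2-TZVP the class's median move is small, -0.4 kcal/mol: on a next step of this class computed alike it is the allowance that counts: 1.1 kcal/mol around the barrier at M06-2X/def2-TZVP with the median added, as in eight of ten or more of these steps. For this step too the sum came within the allowance: 84.9 kcal/mol, 0.8 kcal/mol from its barrier at ωB97M-V/def2-TZVP; without the median added the miss is 1.2 kcal/mol; this step is one of the 241 steps counted.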